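`COC(=O)[CH:5]=[C:10](C)C.C[C:3](=[O:8])[O:9][OH:6]>>COC(=O)[C@@H:5]1[C:10](C)(C)[O:6]1.C[C:3]([OH:8])=[O:9]`

`COC(=O)[CH:5]=[C:10](C)C.FC(F)(F)[C:3](=[O:8])[O:9][OH:6]>>COC(=O)[C@H:5]1[C:10](C)(C)[O:6]1.FC(F)(F)[C:3]([OH:8])=[O:9]`

One class holds both reactions shown: taken from left to right as drawn, either one is an epoxidation of an alkene by a peracid (the Prilezhaev reaction).

One group separates the two structures: the group on C3 is a methyl group in the methyl member and a trifluoromethyl group in the trifluoromethyl member. On the left-hand side of each reaction stand two molecules, an alkene, the same in both members, and a peracid. The alkene carries the ester group on C5 and two methyl groups on C10, with a double bond joining C5 and C10. In the peracid, C3 is doubly bonded to O8 and singly bonded to O9, and O9 is bonded to O6, which bears H6. On the right-hand side stand an epoxide and a carboxylic acid. The epoxide is a three-membered ring. Its ring atoms are C5, C10 and O6. In the carboxylic acid, the former H6 is bonded to O8. Three bonds are new on the right-hand side, C5-O6, C10-O6 and H6-O8, and two are gone, O6-H6 and O6-O9. C5-C10 drops to a single bond, C3-O8 drops to a single bond, and O9-C3 rises to a double bond. The changed group sits directly on C3, an atom whose bonds to O8 and O9 both change, and O9 stands between C3 and O6. The peracid carries this group on the left-hand side and the carboxylic acid carries it on the right-hand side.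

Two reaction energies within 1.0 kcal/mol of each other are too close to call; otherwise the more negative one is named as the lower; one definition serves both members: right-hand side less left-hand side, taken between the separate, relaxed molecules of the two sides; neither the kind of energy nor the medium changes: each number is an electronic reaction energy in the gas phase; the four numbers rest on the structures optimised at B3LYP-D3(BJ)/def2-SVP. The methyl member's reaction energy at B3LYP-D3(BJ)/def2-SVP amounts to -45.9 kcal/mol, the trifluoromethyl member's to -49.5 kcal/mol; the two differ by 3.6 kcal/mol, with the trifluoromethyl member the lower. At B3LYP-D3(BJ)/def2-TZVP the reaction energy of the methyl member is -43.2 kcal/mol and that of the trifluoromethyl member -46.6 kcal/mol; the two differ by 3.4 kcal/mol, with the trifluoromethyl member the lower. The difference, the trifluoromethyl member's reaction energy less the methyl member's, is itself a reaction energy: that of a formal exchange, the trifluoromethyl member's reaction run forwards and the methyl member's run backwards. From B3LYP-D3(BJ)/def2-SVP to B3LYP-D3(BJ)/def2-TZVP, +2.7 kcal/mol is the shift of the methyl member's reaction energy and +2.9 kcal/mol that of the trifluoromethyl member's; the difference was -3.6 kcal/mol and becomes -3.4 kcal/mol: a change of 0.2 kcal/mol. From 412 reactions of this class 570 pairs were formed and counted: a reaction energy shifts by 2.9 kcal/mol in the median, a difference by 0.2 kcal/mol (sizes only); eight in ten differences change by 0.5 kcal/mol at most; a lower member is named at B3LYP-D3(BJ)/def2-SVP in 314 pairs; at B3LYP-D3(BJ)/def2-TZVP that member stays lower in 302, gives way in none, and the call is too close in 12; that count includes this pair. Given a further pair from this class, estimate the difference at B3LYP-D3(BJ)/def2-TZVP by the one at B3LYP-D3(BJ)/def2-SVP; eight times out of ten the two lie within 0.5 kcal/mol; in 302 of the 314 ranked pairs the lower member stays the same; one reaction energy alone shifts by 2.9 kcal/mol in the median, at least double the 0.2 kcal/mol of a difference; agreement between the two settings is counted; the accuracy of either level is a separate matter. The rule, applied to this pair, misses by 0.2 kcal/mol, within the 0.5 kcal/mol allowed; the trifluoromethyl member stays the lower member, at B3LYP-D3(BJ)/def2-SVP and at B3LYP-D3(BJ)/def2-TZVP.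

How often such an estimate holds was counted on some computed cases of the class; for further cases it may hold less often.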